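The step as drawn is `c1(O)c(O)cc(-c2nn3c(-c4ccc(S(c5ccc(cc5)Br)(=O)=O)cc4)nnc3s2)[c:5]c1OC[CH:7]=[CH2:1]>>O=S(c1ccc(Br)cc1)(c1ccc(cc1)-c1n2c(sc(-c3cc(O)c(c4[c:5]3[C@H:7](CO4)[CH2:1])O)n2)nn1)=O`. Start with the left side. C5 is a carbon of the benzene ring that carries no hydrogen and bears the unpaired electron. One ring neighbour of C5 carries the ether oxygen of the allyl group, and the other carries the fused ring system of nitrogen and sulfur, which is linked through a phenylene ring to the sulfonyl group and its bromophenyl ring. Two hydroxy groups sit on the same benzene ring as C5. C7 is the inner carbon of the allyl double bond, joined to the methylene on oxygen, and C1 is its terminal methylene.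

In kind, the step is an attack of an aryl radical on an allyl group that makes a five-membered ring.

What has to change? One bond forms as drawn, C7-C5, and none breaks. C1-C7 becomes a single bond, and C1 in the product is a methylene end with the unpaired electron. A sceptic wants two things known here: how far apart do C7 and C5 stand at the saddle point, and what has become of C1-C7 there? The optimised structure has C7-C5 at 2.37 Å at the transition state and C1-C7 at 1.34 Å in the transition state. The drawn double bond on the left comes with C1-C7 measuring 1.32 Å at the reactant end of the path. And what do the two bonds look like in the product? The computation shows C7-C5 at 1.52 Å at the end of the path and C1-C7 at 1.48 Å in the path's last minimum.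

That leaves the energies: how high is the barrier, and where does the step finish?

Both energies and geometries rest on a neural network potential named OrbMol v2. For what comes next, values are gas-phase electronic energy, counted from the path's first minimum. The ring closure has a 1.7 kcal/mol barrier. The product side comes with a reaction energy of -34.6 kcal/mol from the first minimum to the last. One initial conformer lies behind the barrier. The potential mimics ωB97M-V with def2-TZVPD.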